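`COC(=O)[C:4](S(C)(=O)=O)=[N+:5]=[N-:8].CO[C:2]#[CH:9]`

On the diazo carbon C4 of `COC(=O)[C:4](S(C)(=O)=O)=[N+:5]=[N-:8]` sit two groups, a methyl ester and a methylsulfonyl group, bound through the carbonyl carbon and through sulfur. On the alkyne `CO[C:2]#[CH:9]` a methoxy group sits on C2, and C9 is the terminal carbon, bearing one hydrogen. The reaction as drawn is `COC(=O)[C:4](S(C)(=O)=O)=[N+:5]=[N-:8].CO[C:2]#[CH:9]>>COC(=O)[C@:4]1(S(C)(=O)=O)[N:5]=[N:8][CH:9]=[C:2]1OC`. The step drawn here, read from left to right, is a 1,3-dipolar cycloaddition of a diazo compound to an alkyne.

C4 is attached to the diazo unit through N5, and N8 is its terminal nitrogen. As drawn, N5 carries a positive formal charge and N8 a negative one. The alkyne offers its two carbons, C2 and C9, joined by a triple bond. Two bonds form in this step: C4-C2 joins the diazo carbon to the carbon bearing the methoxy group, and N8-C9 joins the terminal nitrogen to the carbon bearing the hydrogen. The labels pair the two substituted carbons, C4 and C2, at one end and the two terminal atoms, N8 and C9, at the other. C4-N5 drops to a single bond. C2-C9 drops from a triple to a double bond. At the saddle point the reacting atoms C4, N5, N8, C9 and C2 form a ring of five atoms, and the ester carbonyl group is s-trans to the reacting C4-N5 double bond. The product has a five-membered ring with two adjacent nitrogens and carries no formal charges. C4 is now a stereocentre bearing the ester and the methylsulfonyl group, C2 bears the methoxy group, and C9 bears its hydrogen.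

Both barriers are electronic energies in the gas phase, counted from the separated molecules, on geometries from B3LYP-D3(BJ)/def2-SVP. This step's barrier reads 14.4 kcal/mol at B3LYP-D3(BJ)/def2-SVP and 20.2 kcal/mol at ωB97M-V/def2-TZVP, a move by +5.8 kcal/mol. Its class, 226 steps computed alike, has a median of +3.7 kcal/mol for that change, with eight of ten from +2.8 kcal/mol to +6.4 kcal/mol: this step lies inside that span. For a next step of this class computed alike: add the class's median to the barrier at B3LYP-D3(BJ)/def2-SVP and allow for 2.7 kcal/mol: so near the sum came to the barrier at ωB97M-V/def2-TZVP in eight of ten or more of these steps. For this step too the sum came within the allowance: 18.1 kcal/mol, 2.1 kcal/mol from its barrier at ωB97M-V/def2-TZVP.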